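`CCC[CH2:9][S:3][S@:6](C(C)C)=[O:7]`

Let us start with what hangs on the atoms that matter. C9 carries a propyl chain, the hydrogen H9 and the sulfur S3. S3 is bonded to S6, and S6 carries an isopropyl group and the oxygen O7, drawn with a double bond to sulfur. We write the whole step on the board: `CCC[CH2:9][S:3][S@:6](C(C)C)=[O:7]>>CCC[CH:9]=[S:3].CC(C)[S:6][OH:7]`.

As drawn, from left to right, this step is a syn elimination of a thiosulfinate over five centres, giving a thiocarbonyl compound and a sulfenic acid.

Now let us go through what the drawing demands. H9-O7 forms, H9-C9 breaks and S3-S6 breaks. In the same step C9-S3 rises to a double bond and S6-O7 drops to a single bond. The reacting atoms C9, S3, S6, O7 and H9 form a ring of five atoms at the transition state. One molecule goes in, and two come out: the thiocarbonyl compound `CCC[CH:9]=[S:3]` and the sulfenic acid `CC(C)[S:6][OH:7]`. The isopropyl group stays on S6, and O7 ends up holding the former H9.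

What would someone expect from these structures alone? The forecaster reasoned that the sulfur-sulfur bond of this reactant would be weak and polarized. That weakness should make the step accessible, with a barrier under those of ordinary hydrocarbon steps of this shape. At the transition state H9 should stand roughly between C9 and O7, with H9-C9 clearly stretched. The long, soft S3-S6 bond should stretch by a greater absolute amount. The forecaster concluded that S3-S6 would be further along than H9-C9 in bond order.

So let us look at the saddle point itself. How long are the bonds in question there? The calculation gives H9-O7 at 1.21 Å and H9-C9 at 1.39 Å and S3-S6 at 2.59 Å at the transition state. The two breaking bonds begin at an H9-C9 distance of 1.10 Å at the reactant end of the path and an S3-S6 distance of 2.23 Å.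

Turning to the carbon-hydrogen stretch, the blind forecast of 1.34 Å for H9-C9 at the transition state is 0.05 Å shorter than the calculated value and counts as a hit. The forecast of 2.60 Å for S3-S6 is 0.01 Å longer than the calculated value and counts as a hit.

Distances alone leave open how far each bond has come, and for that we need a common measure. By bond order is meant the Wiberg bond order in the IAO basis, by charge the IAO charge, at B3LYP-D3(BJ)/def2-SVP. Around the hydrogen we find a bond order of 0.47 for H9-O7 at the transition state and a bond order of 0.42 for H9-C9. H9-C9 and H9-O7 are about equally far along at the transition state, and along the path H9-C9 and H9-O7 change together.

What about the sulfur-sulfur bond? The bond order of H9-C9 at the transition state, 0.42, and that of S3-S6, 0.41, are about the same. In terms of progress, H9-C9 has covered 57% of the way to its product bond order at the transition state, and S3-S6 has covered 51% of the way to its product bond order. That leaves the comparison of the two breaking bonds: the blind forecast that S3-S6 would be further along than H9-C9 at the transition state has the numbers leaning against it, since they put H9-C9 ahead in progress, though not by enough on every measure for a firm call.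

The remaining ring bonds stand at a bond order of 1.37 for C9-S3 at the transition state and a bond order of 1.09 for S6-O7.

Where between reactant and product does this structure lie? This is a central transition state, and the three forming and breaking bonds have made 55% of their change in bond order on average at the transition state. The path has a single stage, with a synchronicity of 0.97 at the transition state.

Only now do we ask how high the pass is. Unless something else is named, an energy here is an electronic energy at ωB97M-V/def2-TZVP on geometries from B3LYP-D3(BJ)/def2-SVP in the gas phase and a barrier is counted from the minimum at the reactant end of the path. The climb comes out as a barrier of 27.5 kcal/mol in electronic energy above the minimum at the reactant end of the path at ωB97M-V/def2-TZVP//B3LYP-D3(BJ)/def2-SVP in the gas phase.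

The blind forecast of 27.0 kcal/mol for the barrier in electronic energy above the minimum at the reactant end of the path at ωB97M-V/def2-TZVP//B3LYP-D3(BJ)/def2-SVP in the gas phase lies 0.5 kcal/mol under the calculated value and counts as a hit.

And where does the step end? For the two products the calculation places the end of the path at a 16.7 kcal/mol reaction energy in electronic energy between the minima at the two ends of the path at ωB97M-V/def2-TZVP//B3LYP-D3(BJ)/def2-SVP in the gas phase.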